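`F[C:9]([CH:8]=[CH2:2])=[CH2:7].N#C[C:1]#[C:5]C#N`

Six atoms carry every change in this step: C1, C5, C7, C9, C8 and C2, and at the saddle point they form a ring of six atoms. The diene `F[C:9]([CH:8]=[CH2:2])=[CH2:7]` has a fluorine on C9 and two methylene ends, C2 and C7. The alkyne `N#C[C:1]#[C:5]C#N` has a cyano group on each of C1 and C5. In the drawn product `N#C[C:1]1=[C:5](C#N)[CH2:7][C:9](F)=[CH:8][CH2:2]1`, C2-C1 forms and C7-C5 forms. C2-C8 drops to a single bond, and C9-C7 drops to a single bond. C8-C9 rises to a double bond. The triple bond C1-C5 is drawn as a double bond in the product.

So much can be read from the structures. What has to be known before any energy is quoted? The convention has to be known: the level is B3LYP-D3(BJ)/def2-SVP in the gas phase and the energies are given in electronic energy, unless something else is named; a barrier is counted from the separated molecules. The saddle point and the minima on both sides were optimised there, and every other level is a single point on those structures.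

How firmly does the height of this barrier depend on the level that is named with it? The careful way is to ask about one change of level at a time. What does it do to leave the basis set alone and take the same functional in its plain form? Here, in electronic energy in the gas phase, the change from B3LYP-D3(BJ)/def2-SVP to B3LYP/def2-SVP//B3LYP-D3(BJ)/def2-SVP raises the barrier, counted from the separated molecules, by 8.1 kcal/mol. What comes of keeping the method of the geometry and changing only the basis set? For this saddle point, in electronic energy in the gas phase, the change from B3LYP-D3(BJ)/def2-SVP to B3LYP-D3(BJ)/def2-TZVP//B3LYP-D3(BJ)/def2-SVP raises the barrier, counted from the separated molecules, by 1.4 kcal/mol. And what of a change in both method and basis set? In that case, in electronic energy in the gas phase, the change from B3LYP-D3(BJ)/def2-SVP to ωB97M-V/def2-TZVP//B3LYP-D3(BJ)/def2-SVP raises the barrier, counted from the separated molecules, by 4.3 kcal/mol.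

A shift still leaves the heights themselves to be asked for. How high is the barrier at each level in turn? In the same order of levels, keeping the structures of the saddle point and of the minima on both sides as B3LYP-D3(BJ)/def2-SVP gave them, the barrier in electronic energy above the separated molecules in the gas phase is 13.1 kcal/mol at B3LYP-D3(BJ)/def2-SVP, 21.2 kcal/mol at B3LYP/def2-SVP, 14.5 kcal/mol at B3LYP-D3(BJ)/def2-TZVP and 17.4 kcal/mol at ωB97M-V/def2-TZVP.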